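The forecaster saw the two structures, the bonds that change, the level, the medium and what was asked, and it saw no number from the calculation. The step as drawn is `COC(OC)[C:4](=[O:3])[CH2:5][Si:2](C)(C)C>>COC(OC)[C:4]([O:3][Si:2](C)(C)C)=[CH2:5]`. As drawn, from left to right, this step is a 1,3-shift of a silyl group from carbon to oxygen.

On the left, a silicon bearing three methyl groups is bonded to the methylene carbon C5. C5 is joined to the carbonyl carbon C4, and C4 also carries a carbon with two methoxy groups. On the right, the same silicon is bonded to O3. Si2-C5 breaks and Si2-O3 forms, while C4-O3 drops to a single bond and C5-C4 rises to a double bond.

The forecaster pictured a cyclic arrangement with a roughly pentacoordinate silicon and, mistakenly, with O3 and C5 in the two apical positions, which lie on opposite sides of silicon and cannot be spanned by so small a ring. The forecaster argued that trading a silicon-carbon bond for a stronger silicon-oxygen bond should favour the step. It expected the pinched angle at silicon to add to the barrier in spite of that gain. At the saddle point the silicon-carbon bond should stand stretched past its normal length, and the silicon-oxygen bond should still be longer than in the product. The forecaster concluded that the transition state would be central, since the changes at silicon should be fairly symmetric between bond making and bond breaking and the exothermicity should be moderate.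

The computed path comes next, beginning with its energies. What follows is electronic energy at ωB97M-V/def2-TZVP on geometries from B3LYP-D3(BJ)/def2-SVP in the gas phase wherever nothing else is named, with each barrier counted from the reactant at its lowest located minimum. The balance of the whole step is a -9.8 kcal/mol reaction energy in electronic energy between the separate, relaxed molecules of the two sides at ωB97M-V/def2-TZVP//B3LYP-D3(BJ)/def2-SVP in the gas phase. The path runs in one stage. The saddle point on that path has a single imaginary frequency of 436i cm-1. The climb to it comes out as a barrier of 33.9 kcal/mol in electronic energy above the reactant at its lowest located minimum at ωB97M-V/def2-TZVP//B3LYP-D3(BJ)/def2-SVP in the gas phase. The blind forecast of 33.0 kcal/mol for the barrier in electronic energy above the reactant at its lowest located minimum at ωB97M-V/def2-TZVP//B3LYP-D3(BJ)/def2-SVP in the gas phase came out 0.9 kcal/mol too low, which counts as a hit.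

The geometry of the two bonds to silicon is the next question. For the breaking bond, the optimised structures give Si2-C5 measuring 1.92 Å at the reactant end of the path and Si2-C5 measuring 2.30 Å at the transition state. The forecast of 2.30 Å for Si2-C5 came out exactly right, which counts as a hit. For the forming bond, the path ends with Si2-O3 measuring 1.69 Å at the product end of the path, and its saddle point has Si2-O3 measuring 2.01 Å at the transition state. The forecast of 2.00 Å for Si2-O3 came out 0.01 Å too short, which counts as a hit.

Lengths describe only the positions of the atoms, so the electronic description comes in here. Bond orders are Wiberg bond orders in the IAO basis and charges are IAO charges, at B3LYP-D3(BJ)/def2-SVP. Silicon appears in the calculation as Si2 with a charge of 1.12 e at the reactant end of the path and as Si2 with a charge of 1.21 e at the transition state. For the methylene carbon, the pair is C5 with a charge of -0.57 e at the reactant end of the path and C5 with a charge of -0.51 e at the transition state. The carbonyl oxygen completes the comparison with O3 with a charge of -0.41 e at the reactant end of the path and O3 with a charge of -0.52 e at the transition state.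

How is the motion over the saddle point shared between the two bonds to silicon? Si2-O3 makes up 33% of the stretching of the two forming and breaking bonds in the imaginary mode, and Si2-C5 makes up 67% of the stretching of the two forming and breaking bonds in the imaginary mode. The bond orders at this point add a further description. The bonds to silicon show a bond order of 0.38 for Si2-O3 at the transition state and a bond order of 0.35 for Si2-C5. Around C4, the computed structure has a bond order of 1.41 for C5-C4 and a bond order of 1.37 for C4-O3.

What remains is the position of the saddle point between the two ends of the path. Si2-O3 stands at 48% of its change in bond order, and Si2-C5 stands at 57% of its change in bond order. On average the two forming and breaking bonds stand at 53% of their change in bond order. The blind forecast that the transition state would be central holds: the transition state is central.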